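Let us put the step on the board and read it: `C[C:1](=[CH2:2])[O:4][CH2:8][C:9]#[C:7]c1ccccc1Cl>>C[C:1]([CH2:2][C:7](c1ccccc1Cl)=[C:9]=[CH2:8])=[O:4]`. On the left, C1 carries a methyl group and O4, and it is doubly bonded to the methylene end C2. O4 is joined to the methylene C8, and C8 is joined to C9 of a triple bond. The other end of that triple bond, C7, carries a benzene ring with a chlorine on the ring position next to the point of attachment. On the right, C2 is bonded to C7, and C7 still holds the chlorinated ring. C2-C7 forms and O4-C8 breaks. C1-O4 rises to a double bond, C2-C1 drops to a single bond, C8-C9 rises to a double bond and C9-C7 drops to a double bond.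

The step drawn here, read from left to right, is a propargyl Claisen-type [3,3]-sigmatropic rearrangement to an allene.

At the saddle point the reacting atoms form a ring of six atoms. We have one set of structures here, the saddle point and the minima on both sides, optimised at B3LYP-D3(BJ)/def2-SVP; every other level is a single point on those structures. How high is the barrier at each level? What reaction energy does each level give? And how far does each barrier stand from the one at the level of the optimisation?

The level is B3LYP-D3(BJ)/def2-SVP in the gas phase, the energies are given in electronic energy and a barrier is counted from the reactant at its lowest located minimum, unless something else is named. Our starting point for this step is a barrier that comes to 26.3 kcal/mol above the reactant at its lowest located minimum, in electronic energy at B3LYP-D3(BJ)/def2-SVP in the gas phase. The first single point we write up has a barrier that comes to 28.8 kcal/mol above the reactant at its lowest located minimum, in electronic energy at PBE0-D3(BJ)/def2-SVP//B3LYP-D3(BJ)/def2-SVP in the gas phase. Next on the board goes a barrier that comes to 33.6 kcal/mol above the reactant at its lowest located minimum, in electronic energy at M06-2X/def2-TZVP//B3LYP-D3(BJ)/def2-SVP in the gas phase. Beneath it we write a barrier that comes to 31.8 kcal/mol above the reactant at its lowest located minimum, in electronic energy at ωB97M-V/def2-TZVP//B3LYP-D3(BJ)/def2-SVP in the gas phase. The last entry in the column is a barrier that comes to 31.1 kcal/mol above the reactant at its lowest located minimum, in electronic energy at ωB97X-D/6-311+G(d,p)//B3LYP-D3(BJ)/def2-SVP in the gas phase.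

Now the other end of the path, where the allene `C=C=C(CC(C)=O)c1ccccc1Cl` stands against `C=C(C)OCC#Cc1ccccc1Cl`. The level of the optimisation has a reaction energy of -22.9 kcal/mol between the reactant and the product, each at its lowest located minimum, in electronic energy at B3LYP-D3(BJ)/def2-SVP in the gas phase. In the same order of single points, we start with a reaction energy of -23.6 kcal/mol between the reactant and the product, each at its lowest located minimum, in electronic energy at PBE0-D3(BJ)/def2-SVP//B3LYP-D3(BJ)/def2-SVP in the gas phase. The second entry is a reaction energy of -17.6 kcal/mol between the reactant and the product, each at its lowest located minimum, in electronic energy at M06-2X/def2-TZVP//B3LYP-D3(BJ)/def2-SVP in the gas phase. The third is a reaction energy of -21.5 kcal/mol between the reactant and the product, each at its lowest located minimum, in electronic energy at ωB97M-V/def2-TZVP//B3LYP-D3(BJ)/def2-SVP in the gas phase. We close this column with a reaction energy of -24.0 kcal/mol between the reactant and the product, each at its lowest located minimum, in electronic energy at ωB97X-D/6-311+G(d,p)//B3LYP-D3(BJ)/def2-SVP in the gas phase.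

That leaves the third question, and we keep the same order for the barriers. Taking the single points one at a time, from B3LYP-D3(BJ)/def2-SVP to PBE0-D3(BJ)/def2-SVP//B3LYP-D3(BJ)/def2-SVP the barrier, counted from the reactant at its lowest located minimum, rises by 2.5 kcal/mol; both barriers are in electronic energy in the gas phase. For the next entry, from B3LYP-D3(BJ)/def2-SVP to M06-2X/def2-TZVP//B3LYP-D3(BJ)/def2-SVP the barrier, counted from the reactant at its lowest located minimum, rises by 7.3 kcal/mol; both barriers are in electronic energy in the gas phase. For the entry beneath it, from B3LYP-D3(BJ)/def2-SVP to ωB97M-V/def2-TZVP//B3LYP-D3(BJ)/def2-SVP the barrier, counted from the reactant at its lowest located minimum, rises by 5.5 kcal/mol; both barriers are in electronic energy in the gas phase. And for the last entry on the board, from B3LYP-D3(BJ)/def2-SVP to ωB97X-D/6-311+G(d,p)//B3LYP-D3(BJ)/def2-SVP the barrier, counted from the reactant at its lowest located minimum, rises by 4.8 kcal/mol; both barriers are in electronic energy in the gas phase.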